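`C[Si](C)(C)C/[N:3]=[C:8](\C)[N:6]=[N+:1]=[N-:2]`

Notes to self on this one, to reread later. Read the structures before anything else. C8 carries a methyl group, is double-bonded to N3 on one side and singly bonded to N6 on the other. N3 carries a trimethylsilylmethyl group, so the silicon sits one methylene away from N3. N6 opens the azide chain, with N6, N1 and N2 in a row, the formal plus charge on N1 and the formal minus charge on N2. The reaction as drawn: `C[Si](C)(C)C/[N:3]=[C:8](\C)[N:6]=[N+:1]=[N-:2]>>C[Si](C)(C)C[n:3]1[c:8](C)[n:6][n:1][n:2]1`

As drawn, from left to right, this step is an azide-tetrazole ring closure.

On the right, the methyl group and the trimethylsilylmethyl group are both still in place, now as substituents on a ring. The product as drawn holds a five-membered ring. Its atoms, going round, are N3, C8, N6, N1 and N2. The formal charges of the azide chain are gone from the drawing. Closing that ring takes one new bond: N3-N2 forms, joining the terminal nitrogen of the chain to the nitrogen that carries the trimethylsilylmethyl group. Nothing on the drawing breaks.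

One convention to keep in mind: the bond orders are of Wiberg's kind, in the IAO basis. Three more bonds change in the calculation, and in these the atoms stay joined. C8-N6 goes up in order, while N3-C8 and N1-N2 go down.

So what is open? How many stages does the path have? How high is the barrier on the way to the ring? Where on the stretch in which the bonds change does the transition state lie? And how long is N3-N2 at that place?

Energies now: energies are given in electronic energy at B3LYP-D3(BJ)/def2-SVP in the gas phase, unless something else is named, and a barrier is counted from the minimum at the reactant end of the path. On the count of stages, the path has a single stage.

Time to walk along the path from the reactant end. The thing to watch is the gap between N3 and N2, the pair of atoms that has to close the ring. 2% into the stretch of the path in which the bonds change, the electronic energy at B3LYP-D3(BJ)/def2-SVP in the gas phase stands at 10.1 kcal/mol above the minimum at the reactant end of the path; N3-N2 is 2.52 Å long (bond order 0.12).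

Next comes the top of the climb, with the same gap in view. 33% into that stretch the energy stands at 13.4 kcal/mol; N3-N2 is 2.18 Å long (bond order 0.33). The transition state comes at 33% of the stretch of the path in which the bonds change. As for the character of that saddle point, judged by how far the bond changes have come, the transition state is early.

For the height, this path has a barrier of 13.4 kcal/mol in electronic energy above the minimum at the reactant end of the path at B3LYP-D3(BJ)/def2-SVP in the gas phase. Beside it stands a barrier of 13.7 kcal/mol in electronic energy above the minimum at the reactant end of the path at ωB97M-V/def2-TZVP//B3LYP-D3(BJ)/def2-SVP in the gas phase.

Past the top, the same two nitrogens are still the thing to look at. Where does the change in N3-N2 reach its midpoint? N3-N2 is half changed at 58% of the stretch of the path in which the bonds change.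

One more look at the gap between the two ring-closing nitrogens, further along the stretch. 73% into the stretch of the path in which the bonds change, the electronic energy at B3LYP-D3(BJ)/def2-SVP in the gas phase stands at 4.2 kcal/mol above the minimum at the reactant end of the path; N3-N2 is 1.72 Å long (bond order 0.82).

The point at 73% of that stretch is not the path's end: its energy stands 21.2 kcal/mol above the minimum at the product end of the path. The step as a whole has a -17.0 kcal/mol reaction energy in electronic energy between the minima at the two ends of the path at B3LYP-D3(BJ)/def2-SVP in the gas phase.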